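The forecaster could see the drawn step, the bonds that change, the level and the medium; it could see no number of the calculation, no length and no energy. The sceptic's opening question is what the drawing itself can tell. It shows `F/[CH:7]=[CH:9]/[CH:3]=[CH2:8].c1cc(C[CH:6]=[O:2])ccn1>>F[C@H:7]1[CH:9]=[CH:3][CH2:8][O:2][C@H:6]1Cc1ccncc1`.

The step drawn here, read from left to right, is a hetero-Diels-Alder reaction of a diene with a heterodienophile.

Partner A is `[CH2:8]=[CH:3]/[CH:9]=[CH:7]/F`, which bears C3, C7, C8 and C9, and partner B is `[O:2]=[CH:6]Cc1ccncc1`, which bears O2 and C6.

C7 carries the fluorine at one end of the diene, and C8 is its methylene end. C6 is the aldehyde carbon, joined to a methylene group that leads to a pyridine ring, and O2 is the carbonyl oxygen. Two bonds form, C7-C6 and C8-O2, and a six-membered ring closes. C6-O2, C7-C9 and C3-C8 each drop to a single bond, and C9-C3 rises to a double bond.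

What can be reasoned from that drawing alone? The forecaster reasoned that the aldehyde would be a weak partner, with no activating group on its carbon and no acid at its oxygen. It thought the fluorine on C7 would withdraw density from the terminus that must attack C6 and would slow the step. The forecaster concluded that both points would weigh on the barrier. The forecaster expected C7-C6 to be the shorter of the two forming bonds because it pictured the carbonyl carbon as the electrophilic site. It thought the oxygen would be less eager to bond to an unpolarized carbon, so C8-O2 should be the longer one. It assumed that an unactivated aldehyde would give a mildly exothermic reaction, and it concluded that the saddle point should sit near the middle of the path.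

All of that has to be tested, one item at a time. How many stages does the path have? The path runs in one stage. The reacting atoms form a ring of six atoms at the saddle point, endo in shape.

How far apart are the atoms that must bond? The optimised structure has a C7-C6 distance of 2.03 Å at the transition state. The forecast of 2.12 Å for C7-C6 came out 0.09 Å too long, which counts as a hit. And what of the oxygen end? The saddle point there has a C8-O2 distance of 2.04 Å. The forecast of 2.22 Å for C8-O2 came out 0.18 Å too long. A distance needs a reference, and the path ends with a C7-C6 distance of 1.54 Å at the product end of the path and a C8-O2 distance of 1.42 Å.

How much bond exists at those distances? Bond orders are Wiberg bond orders in the IAO basis and charges are IAO charges, at B3LYP-D3(BJ)/def2-SVP. The two new contacts show a C7-C6 bond order of 0.45 at the transition state and a C8-O2 bond order of 0.35. The carbon chain of the diene has a C7-C9 bond order of 1.37, a C3-C8 bond order of 1.48 and a C9-C3 bond order of 1.42. The carbonyl group shows a C6-O2 bond order of 1.44. Measured as progress, C7-C6 stands at 47% of its change in bond order, and C8-O2 stands at 36% of its change in bond order. On average the two forming bonds stand at 42% of their change in bond order. Where does that leave the saddle point on the path? The blind forecast that the transition state would be central holds: the saddle point is central.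

Has charge moved between the molecules on the way there? Partner A has given up 0.21 e of charge at the transition state, and partner B has taken up 0.21 e of charge at the transition state. On the carbonyl group the calculation has C6 with a charge of 0.28 e at the reactant end of the path, then C6 with a charge of 0.15 e at the transition state. The oxygen beside it shows O2 with a charge of -0.38 e at the reactant end of the path, then O2 with a charge of -0.45 e at the transition state.

The remaining questions concern energy, and a convention is needed for them. Unless something else is named, an energy here is an electronic energy with zero-point energy at ωB97M-V/def2-TZVP on geometries from B3LYP-D3(BJ)/def2-SVP in the gas phase and a barrier is counted from the separated molecules. Where do the frontier orbitals lie? Partner A has the HOMO of partner A at -6.5 eV at B3LYP-D3(BJ)/def2-SVP and the LUMO of partner A at -0.9 eV at B3LYP-D3(BJ)/def2-SVP. Partner B has the HOMO of partner B at -6.9 eV at B3LYP-D3(BJ)/def2-SVP and the LUMO of partner B at -1.1 eV at B3LYP-D3(BJ)/def2-SVP. Which pairing of them has the narrower gap? The gap from the HOMO of partner B to the LUMO of partner A at B3LYP-D3(BJ)/def2-SVP, 6.0 eV, is larger than the gap from the HOMO of partner A to the LUMO of partner B at B3LYP-D3(BJ)/def2-SVP, 5.4 eV.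

What does each molecule spend on reaching its shape at the saddle point? The electronic distortion energy of partner B at B3LYP-D3(BJ)/def2-SVP in the gas phase, 14.1 kcal/mol, is smaller than that of partner A, 27.6 kcal/mol. Set against that cost stands an electronic interaction energy of -24.6 kcal/mol between the two distorted partners at the transition state at B3LYP-D3(BJ)/def2-SVP in the gas phase.

Is the step worth taking at all? The balance between its two sides is a -24.3 kcal/mol reaction energy between the separate, relaxed molecules of the two sides, in electronic energy with zero-point energy at ωB97M-V/def2-TZVP//B3LYP-D3(BJ)/def2-SVP in the gas phase.

That leaves the height of the climb. One figure is a 17.0 kcal/mol barrier above the separated molecules, in electronic energy at B3LYP-D3(BJ)/def2-SVP in the gas phase. The other figure is a 26.3 kcal/mol barrier above the separated molecules, in electronic energy with zero-point energy at ωB97M-V/def2-TZVP//B3LYP-D3(BJ)/def2-SVP in the gas phase. The blind forecast of 28.0 kcal/mol for the barrier in electronic energy with zero-point energy above the separated molecules at ωB97M-V/def2-TZVP//B3LYP-D3(BJ)/def2-SVP in the gas phase came out 1.7 kcal/mol too high, which counts as a hit.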